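`c1ccc(C[C@@H:5]2[CH:2]=[N:9][CH2:6]2)cc1`

The benzyl group sits on C5, joined through its methylene carbon, and it is the one substituent the reactant carries. C5 also bears one hydrogen and is the stereocentre of the molecule. Its ring neighbours are C2, which carries one hydrogen, and C6, a methylene carbon. N9 has no group on it at all, just its two ring bonds, to C2 and to C6. The phenyl ring stands one carbon away from C5.

Reactant as drawn: `C1=NC[C@@H]1Cc1ccccc1`. That is a four-membered ring of three carbons and one nitrogen, with one double bond inside the ring and the benzyl side chain outside it. Product as drawn: `C=N/C=C\Cc1ccccc1`, an open chain, with the phenyl as the only ring left. The whole step with its atoms labelled, for later reference: `c1ccc(C[C@@H:5]2[CH:2]=[N:9][CH2:6]2)cc1>>c1ccc(C/[CH:5]=[CH:2]\[N:9]=[CH2:6])cc1`.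

Now what happens at the labelled atoms. C5-C6 breaks, and that opens the ring. C5-C2 rises to a double bond. N9-C6 rises to a double bond. C2-N9 drops to a single bond. All of this belongs to the same step, and nothing else in the molecule changes its bonds.

Next, where everything ends up. C6 becomes the methylene at the end of the chain, attached to N9. N9 stands inside the chain, between C6 and C2, and still has no group on it. C2 keeps its hydrogen and links N9 to C5. C5 keeps both its hydrogen and the benzyl group, but it is now an alkene carbon, so the stereocentre is gone. The alkene is drawn (Z): the benzyl group on C5 and N9 on C2 stand on the same side of it. None of the phenyl atoms carries a label, and that ring comes through as drawn.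

A card of this reaction's class is counted over 35 reactions that we have computed ourselves, each with a path that joins its two ends; each is, as drawn, a four-electron ring opening of a 1-azetine; all of them are computed here along the path that forms the new stereogenic double bond in the (Z) form, start from a 2-methoxy-1-azetine with a group at position 4, a 2-phenyl-1-azetine with a group at position 4, a 4-methyl-1-azetine with a group at position 2 or a 1-azetine with a group at position 3, and have 11 to 15 non-hydrogen atoms in all. At ωB97M-V/def2-TZVP//B3LYP-D3(BJ)/def2-SVP in the gas phase, all energies are electronic; a barrier counts from the minimum at the reactant end of the path. From 37.4 kcal/mol to 43.8 kcal/mol run the middle eight tenths of the card's barriers; the median of all is 41.9 kcal/mol. How far such an estimate carries, the members show: left out in turn and given the median of the others, they are missed by 1.8 kcal/mol on the mean; for 69% of them the estimate lies within two kcal/mol. Made without this reaction, the estimate is 42.0 kcal/mol. The barrier from the calculation itself is 41.7 kcal/mol. This barrier lies inside the span in which eight of ten of the card's barriers lie. At 0.3 kcal/mol too high, the estimate's miss is smaller than the card's mean error of 1.8 kcal/mol. At the saddle point, C5-C6 measures 2.15 Å to 2.23 Å in eight of ten of the card's reactions, 2.16 Å by the card's estimate and 2.15 Å in the calculation. Judged by how far the bond changes have come, the transition state is central.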